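What barrier does this step face, and how long is the forming bond at its transition state: `c1(noc(c1)-c1ccccc1)Nc1c(nccc1)O[c:9]1[cH:4][cH:2]ccc1C(C)(C)C.[CH3:8]>>c1cccc(c1)-c1onc(c1)Nc1cccnc1O[C:9]1[C@H:4]([CH:2]=CC=C1C(C)(C)C)[CH3:8]`?

Seeing only the structures, the forecaster thought of C4 as an unactivated ring carbon of an aromatic ether. The drawing shows an addition of a small carbon radical to a ring carbon of a six-membered aromatic ring.

Let us read the drawing together. The methyl carbon C8 joins C4, so C4-C8 forms. C4 bears hydrogen and is bonded to C2 and C9, and C9 carries the ether oxygen. As drawn, C4-C9 and C2-C4 each drop to a single bond.

Now follow the forecaster's reasoning. The forecaster reasoned that the new sigma bond would more than repay the cost to the ring. An early transition state should go with that balance. The forecaster judged the methyl radical to be small and not strongly polar. The barrier should therefore stay close to that for addition to a plain benzene ring. The oxygen on C9 could give slight extra stabilisation through its lone pair. The forecaster assumed that the tert-butyl group would exert no real effect at C4. The large substrate might also attract the incoming radical a little. These effects should put the barrier slightly below the benzene value. The forming bond should be long at an early transition state, well beyond a normal single bond.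

Now let us look at the calculated structures, beginning with the ring around C4. The calculation returns a C4-C9 distance of 1.38 Å at the reactant end, beside C2-C4 measuring 1.38 Å at the reactant end. Next come C4-C9 at 1.41 Å in the transition state and C2-C4 at 1.41 Å at the saddle. Then come C4-C9 at 1.50 Å in the path's last minimum and C2-C4 at 1.49 Å at the path's end.

Turn now to the new bond, which appears as C4-C8 at 1.55 Å at the path's product end. Set beside it is C4-C8 at 2.16 Å in the transition structure. The forecast of 2.28 Å for C4-C8 is 0.12 Å longer than the calculated value.

That leaves the energy you asked about. Here energies are gas-phase electronic energy, measured from the separate molecules. OrbMol v2 (a neural network potential) produced energies and structures. The energy balance of the step is a -14.8 kcal/mol reaction energy between the separate, relaxed molecules of both sides. The step faces a 9.3 kcal/mol barrier. The blind guess of 7.5 kcal/mol for the barrier lies 1.8 kcal/mol under the calculated value. The path began from a single starting conformer. The potential imitates ωB97M-V with def2-TZVPD. To match DFT on like steps, the energy of the separated reactants was raised by four tenths of a kcal/mol.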